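`[C@H:9]1([CH3:7])[N:3]([CH2:6][CH2:8][N:2]([C:1](C(C)(C)C)=[O:4])[CH2:5]1)C(Nc1ccc([N+]([O-])=O)cc1)=S`

The part that moves is the six-membered ring, read along the chain C9-C5-N2-C8-C6-N3 in this molecule: `[C@H:9]1([CH3:7])[N:3]([CH2:6][CH2:8][N:2]([C:1](C(C)(C)C)=[O:4])[CH2:5]1)C(Nc1ccc([N+]([O-])=O)cc1)=S`. Ring nitrogen N2 carries the carbonyl carbon C1 with its tert-butyl group, ring nitrogen N3 carries a thiocarbonyl arm ending in a nitrophenyl ring, and C9 carries the methyl carbon C7. What happens here is a piperazine ring moving out of its chair. C7 on C9 is axial in the starting chair. A neural network potential named OrbMol v2 produced both geometries and energies.

The forecaster reasoned that both ring nitrogens were flattened by conjugation, N2 with the carbonyl and N3 with the thiocarbonyl, so that the ring behaved like a chair with two nearly planar corners and was somewhat easier to distort than cyclohexane. It judged that C7 sat axial because an equatorial place would press it against the thiocarbonyl group, and that this strain would persist along the motion, keeping C7 roughly pseudoaxial and closing off some of the easiest routes. Leaving the chair, it thought, would also relieve the contact between C7 and the axial hydrogen on the same ring face, giving a small offset. The tert-butyl group was taken to twist its amide slightly and soften the ring near N2 while otherwise acting as a spectator, and the nitrophenyl arm was expected just to follow along. On these grounds the forecaster placed the barrier slightly above that of ordinary six-membered rings, and it put the twist-boat clearly above the chair, with eclipsing partly offset by the relieved contact.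

How large is the barrier? The scale is gas-phase electronic energy, from the starting form. The path passes through a saddle point 8.8 kcal/mol above the start. The path was traced from one starting conformer. The step ends 4.9 kcal/mol above its start, which leaves 3.9 kcal/mol for the reverse step. The potential approximates ωB97M-V with def2-TZVPD. A chair stands at the start and a boat-like form at the end. The opposite chair lies beyond this step and was left out. A chair with an axial group need not be the lower of the ring's two chairs. The sum of the three bond angles at N3 reads 360° in the transition state, against about 355° in the chair and about 360° in the boat-like form. The twist about N2-C1 (zero when flat) measures about 0° at the saddle.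

How did the forecast fare? On the barrier the forecaster offered 10.5 kcal/mol, which is 1.7 kcal/mol too high. The forecast of 4.5 kcal/mol for the end minus the start proved 0.4 kcal/mol too low.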